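Exam question: in which orientation does the nitrone `C=[N+]([O-])C1CC1` add to the alkyne `C#CCCCC`, and what sets the two transition states apart?

The labelled nitrone is `C1CC1[N+:2](=[CH2:3])[O-:7]`. Its carbon end C3 bears two hydrogens and no other group. The cyclopropyl group sits on N2, the atom next to both reacting ends, and N2 carries the formal positive charge while O7 carries the formal negative one. The labelled alkyne is `CCCC[C:4]#[CH:5]`. A butyl chain sits on C4, and C5 bears one hydrogen. So one end of the alkyne is substituted and the other is not, and two pairings of the ends are possible.

On the substituted carbon at oxygen path, C3-C5 forms and O7-C4 forms, as drawn in `C1CC1[N+:2](=[CH2:3])[O-:7].CCCC[C:4]#[CH:5]>>CCCC[C:4]1=[CH:5][CH2:3][N:2](C2CC2)[O:7]1`. On the substituted carbon at carbon path, C3-C4 forms and O7-C5 forms, as drawn in `C1CC1[N+:2](=[CH2:3])[O-:7].CCCC[C:4]#[CH:5]>>CCCC[C:4]1=[CH:5][O:7][N:2](C2CC2)[CH2:3]1`. Each path closes a ring of five atoms in which N2 and O7 stay bonded. In `CCCC[C:4]1=[CH:5][CH2:3][N:2](C2CC2)[O:7]1` the butyl-bearing C4 is bonded to O7, and in `CCCC[C:4]1=[CH:5][O:7][N:2](C2CC2)[CH2:3]1` it is bonded to C3. C3-N2 drops to a single bond and C4-C5 drops from a triple to a double bond on both paths.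

From the structures alone, the forecaster reasoned that the empty orbital of the dipole would be concentrated on C3 and that the filled orbital of the alkyne would be larger on C5. It reasoned that pairing these large ends would join C3 to C5 and O7 to C4. The forecaster argued that the butyl chain on the other path would be pushed toward the substituent on nitrogen, and that the slender oxygen end would accommodate the substituted carbon easily. The forecaster expected that the substituted carbon at oxygen path would have the lower barrier. The forecaster thought that the unsubstituted C3 would keep the penalty on the other path small, and that the weakly polarized alkyne would give a slight electronic preference. It judged that these two points would limit the gap between the barriers.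

The level is ωB97M-V/def2-TZVP//B3LYP-D3(BJ)/def2-SVP in the gas phase, the energies are given in electronic energy and a barrier is counted from the separated molecules, unless something else is named. On the barriers themselves, the blind forecast that the substituted carbon at oxygen path would have the lower barrier holds: the barrier in electronic energy above the separated molecules at ωB97M-V/def2-TZVP//B3LYP-D3(BJ)/def2-SVP in the gas phase on the substituted carbon at carbon path, 16.0 kcal/mol, is higher than that on the substituted carbon at oxygen path, 13.5 kcal/mol. The blind forecast of 1.5 kcal/mol for the gap by which the substituted carbon at oxygen path would lie below the other, both barriers taken in electronic energy above the separated molecules at ωB97M-V/def2-TZVP//B3LYP-D3(BJ)/def2-SVP in the gas phase, came out 1.0 kcal/mol too small, which counts as a hit. The substituted carbon at oxygen path is favoured over the substituted carbon at carbon path, of the paths computed, and the barrier in electronic energy above the separated molecules at ωB97M-V/def2-TZVP//B3LYP-D3(BJ)/def2-SVP in the gas phase of the substituted carbon at oxygen path lies 2.5 kcal/mol below that of the substituted carbon at carbon path.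

What remains is a look at the two transition states. At each of them the reacting atoms form a ring of five atoms. Charges are IAO charges and bond orders are Wiberg bond orders in the IAO basis, at B3LYP-D3(BJ)/def2-SVP. The transition state is early in both paths, and the two paths are about the same in the mean share of their change in bond order that the two forming bonds have made and the charge on C3, all at the transition state.

The synchronicity is one quantity to set side by side: a synchronicity of 0.83 at the transition state of the substituted carbon at oxygen path stands beside a synchronicity of 0.88 at the transition state of the substituted carbon at carbon path. On the oxygen end of the nitrone, the charge on O7 at the transition state of the substituted carbon at carbon path, -0.43 e, is more positive than that at the transition state of the substituted carbon at oxygen path, -0.46 e. The alkyne carbons of one transition state show C4 with a charge of 0.03 e at the transition state of the substituted carbon at oxygen path and C5 with a charge of -0.28 e. Those of the other show C4 with a charge of -0.07 e at the transition state of the substituted carbon at carbon path and C5 with a charge of -0.18 e.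

Turning to the two products, the reaction energy in electronic energy between the separate, relaxed molecules of the two sides at ωB97M-V/def2-TZVP//B3LYP-D3(BJ)/def2-SVP in the gas phase on the substituted carbon at carbon path, -48.8 kcal/mol, is higher than that on the substituted carbon at oxygen path, -53.0 kcal/mol. For comparison, the barrier in electronic energy above the separated molecules at B3LYP-D3(BJ)/def2-SVP in the gas phase on the substituted carbon at carbon path, 11.1 kcal/mol, is higher than that on the substituted carbon at oxygen path, 8.7 kcal/mol.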